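A: In the step `CC(C)c1ccc([N:1]2[CH2:6][C:8]2(C#N)C#N)cc1>>CC(C)c1ccc([N+:1](=[CH2:6])[C-:8](C#N)C#N)cc1`, which bonds have to change, and what does it take?

B: Begin with C8-C6, the one bond that breaks. No new bond between separate atoms is drawn on the right. N1-C6 rises to a double bond, and the right-hand structure carries a formal plus charge on N1 and a formal minus charge on C8.

Now look at what sits around those atoms. The left-hand structure holds a three-membered ring of one nitrogen and two carbons. C6 is the methylene carbon, and C8 bears two cyano groups. N1 bears a benzene ring with an isopropyl group at the opposite position.

The step drawn here, read from left to right, is a ring opening of an aziridine to an azomethine ylide.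

That leaves several open questions. How stretched is C8-C6 at the top of the path? Does N1-C6 build up in the same stretch of the path, or does it wait? Which carbon takes up electrons from the breaking bond? And how much energy does all this cost?

Take the length of the breaking bond, where the calculation has C8-C6 at 1.52 Å at the reactant end of the path and C8-C6 at 2.00 Å at the transition state. We also need a scale for bonding: the bond orders are of Wiberg's kind, in the IAO basis and the charges are IAO charges, at B3LYP-D3(BJ)/def2-SVP. How far has the breaking bond travelled? C8-C6 has covered 57% of the way to its product bond order at the transition state, and the saddle point has C8-C6 with a bond order of 0.51. Next to it, the optimised structure holds N1-C6 with a bond order of 1.23. Where does that place the structure between the two ends? The saddle point is central, and the path has a single stage.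

Now for the electrons. At C8, the calculation sets C8 with a charge of 0.05 e at the reactant end of the path beside C8 with a charge of -0.04 e at the transition state. The methylene end has C6 with a charge of -0.12 e at the reactant end of the path and C6 with a charge of -0.10 e at the transition state.

That brings us to the energy. What follows is electronic energy at ωB97M-V/def2-TZVP on geometries from B3LYP-D3(BJ)/def2-SVP in the gas phase wherever nothing else is named, with each barrier counted from the reactant at its lowest located minimum. How high is the climb? It comes out as a 32.1 kcal/mol barrier in electronic energy above the reactant at its lowest located minimum at ωB97M-V/def2-TZVP//B3LYP-D3(BJ)/def2-SVP in the gas phase. And where does the step end? The two sides are separated by a 5.8 kcal/mol reaction energy in electronic energy between the separate, relaxed molecules of the two sides at ωB97M-V/def2-TZVP//B3LYP-D3(BJ)/def2-SVP in the gas phase.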